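`Fc1cccc(CC[S@@H+:7][SiH2-:1])c1>>Fc1cccc(CC[S:7][SiH3:1])c1`

`C[Si](C)(C)CCC[S@H+:7][SiH2-:1]>>C[Si](C)(C)CCC[S:7][SiH3:1]`

Each of the two reactions drawn here, read from left to right, is a shift of a hydrogen from sulfur to silicon in the Lewis adduct of a silylene with a single thiol molecule, the second half of the insertion into the S-H bond, computed in the gas phase.

One group is swapped between the two structures: the 3-fluorophenyl member carries a 3-fluorophenyl ring at the end of its carbon chain, and the (trimethylsilyl)methyl member carries a (trimethylsilyl)methyl group in the same place. Everything else is common to both. Each molecule has a sulfur atom, S7, bearing a hydrogen, H7, the silicon Si1 and a two-carbon chain that ends in the swapped group. S7 is drawn with a formal plus charge, and Si1, which holds two hydrogens of its own, with a formal minus charge. In both reactions Si1-H7 forms and S7-H7 breaks, in the same step. Si1-S7 is drawn as a single bond on both sides. The swapped group sits on the second carbon counted from S7, so it is on no reacting atom and on no neighbour of one. In the 3-fluorophenyl member the fluorine stands meta to the ring carbon that bears the chain. In the (trimethylsilyl)methyl member a methylene links the chain to a second silicon with three methyl groups. The products are neutral: S7 is bonded to its chain and to Si1, and Si1 holds three hydrogens.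

The kind of energy and the medium stay the same throughout: electronic energy, in the gas phase; the two barriers have the same kind of zero: the reactant at its lowest located minimum; the geometries come from B3LYP-D3(BJ)/def2-SVP for both levels; two barriers that lie 1.0 kcal/mol or less apart count as too close to call.

At B3LYP/def2-SVP the calculation gives 17.1 kcal/mol for the 3-fluorophenyl member and 15.0 kcal/mol for the (trimethylsilyl)methyl member; the (trimethylsilyl)methyl member's is the lower by 2.1 kcal/mol.

For the 3-fluorophenyl member the barrier at B3LYP-D3(BJ)/def2-SVP is 15.7 kcal/mol, for the (trimethylsilyl)methyl member it is 16.2 kcal/mol: the two lie 0.5 kcal/mol apart, too close to call.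

With the change of level the 3-fluorophenyl member's barrier moves by -1.4 kcal/mol and the (trimethylsilyl)methyl member's by +1.2 kcal/mol; with its sign, as the (trimethylsilyl)methyl member's barrier less the 3-fluorophenyl member's, the gap reads -2.1 kcal/mol and then +0.5 kcal/mol: a move of 2.6 kcal/mol.

Over 157 counted pairs, made of 136 reactions of this class, the same change of level moves a barrier by 0.8 kcal/mol in the median and a pair's gap by 0.8 kcal/mol, sizes without sign; eight of ten gaps move by 2.2 kcal/mol or less; the order that is called at B3LYP/def2-SVP, in 72 pairs, stands at B3LYP-D3(BJ)/def2-SVP in 31, is turned round in 7 and is too close to call in 34; the class's count takes in this pair too.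

Should a further pair of this class come up, what the gap is at B3LYP/def2-SVP serves as the estimate at B3LYP-D3(BJ)/def2-SVP, and eight of ten stay within 2.2 kcal/mol of that; the barriers themselves move no further in this class: 0.8 kcal/mol in the median against 0.8 kcal/mol; how true either level is lies outside these numbers.

Here the gap moves by 2.6 kcal/mol, which is beyond the allowance of 2.2 kcal/mol; the order of the two is called at B3LYP/def2-SVP and too close to call at B3LYP-D3(BJ)/def2-SVP.

How often such an estimate holds was counted on some computed cases of the class; for further cases it may hold less often.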